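I start with the drawn reactant of the 4-bromophenyl member, `FC(F)(F)[C:2]1=[C:6](C(F)(F)F)[C@@:4]2(c3ccc(Br)cc3)O[C@@H:3]1[CH:7]=[CH:8]2`. C2 and C6 each carry a trifluoromethyl group, and a double bond joins them. C3 carries a hydrogen and the bridging oxygen. C4 carries that same oxygen and the group that varies. C7 hangs on C3, C8 hangs on C4, and C7 and C8 share the other double bond.

The step I have to run is `FC(F)(F)[C:2]1=[C:6](C(F)(F)F)[C@@:4]2(c3ccc(Br)cc3)O[C@@H:3]1[CH:7]=[CH:8]2>>FC(F)(F)[C:2]#[C:6]C(F)(F)F.Brc1ccc(-[c:4]2o[cH:3][cH:7][cH:8]2)cc1`. C4-C6 breaks. C3-C2 breaks. C4-C8 rises to a double bond. C7-C3 rises to a double bond. C8-C7 drops to a single bond. C2-C6 rises to a triple bond, and C2 and C6 leave as `FC(F)(F)C#CC(F)(F)F`. C3, C4, C7, C8 and the oxygen stay behind as a furan ring.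

Five members differ only in the group on C4: 4-bromophenyl, 2-furyl, (methoxycarbonyl)methyl, 1,3-dioxolan-2-yl and 3-furyl. That group sits directly on a reacting atom every time. I sort them by the atom bonded to C4. In the 4-bromophenyl, 2-furyl and 3-furyl members it is a ring carbon of a benzene or furan ring. The two furyl reactants are `FC(F)(F)C1=C(C(F)(F)F)[C@@]2(c3ccco3)C=C[C@@H]1O2` and `FC(F)(F)C1=C(C(F)(F)F)[C@]2(c3ccoc3)C=C[C@H]1O2`. In the other two members it is a saturated carbon, as in `COC(=O)C[C@@]12C=C[C@@H](O1)C(C(F)(F)F)=C2C(F)(F)F` and `FC(F)(F)C1=C(C(F)(F)F)[C@@]2(C3OCCO3)C=C[C@@H]1O2`. One is a methylene carbon with the ester beyond it. The other is an acetal carbon with two oxygens, inside a five-membered ring.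

What would one expect from this? The forecaster reasoned that C4 would flatten at the transition state and would join the forming furan ring. It reasoned that a group able to conjugate with that ring should ease the climb. It also reasoned that a group pulling electrons from C4 without conjugation should make the climb harder. The forecaster judged that the 2-furyl group would conjugate best and would come lowest. The 3-furyl group should come next, and the 4-bromophenyl group should come after it. The forecaster thought that the methylene would insulate the ester and leave a plain alkyl case above those three. The forecaster expected that the 1,3-dioxolan-2-yl group would give the highest barrier since it would withdraw and could not conjugate.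

Barriers are counted from the reactant at its lowest located minimum; unless something else is named they are given in electronic energy, in the gas phase, at ωB97M-V/def2-TZVP//B3LYP-D3(BJ)/def2-SVP.

The blind forecast that the barriers would rise in the order the 2-furyl member, the 3-furyl member, the 4-bromophenyl member, the (methoxycarbonyl)methyl member and the 1,3-dioxolan-2-yl member holds as far as the calculation tells them apart: in rising order of the barrier in electronic energy above the reactant at its lowest located minimum at ωB97M-V/def2-TZVP//B3LYP-D3(BJ)/def2-SVP in the gas phase: the 2-furyl member, 35.5 kcal/mol, and the 4-bromophenyl member, 35.6 kcal/mol, and the 3-furyl member, 35.7 kcal/mol, about the same; the (methoxycarbonyl)methyl member, 38.2 kcal/mol; the 1,3-dioxolan-2-yl member, 39.9 kcal/mol. I note a range of 4.4 kcal/mol between the lowest and the highest value of the barrier in electronic energy above the reactant at its lowest located minimum at ωB97M-V/def2-TZVP//B3LYP-D3(BJ)/def2-SVP in the gas phase in the series.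

I take one quantity at a time, and the reaction energy comes next. In rising order of the reaction energy in electronic energy between the separate, relaxed molecules of the two sides at ωB97M-V/def2-TZVP//B3LYP-D3(BJ)/def2-SVP in the gas phase: the 2-furyl member, 22.9 kcal/mol, and the 4-bromophenyl member, 23.6 kcal/mol, and the 3-furyl member, 23.8 kcal/mol, about the same; the 1,3-dioxolan-2-yl member, 27.3 kcal/mol, and the (methoxycarbonyl)methyl member, 27.6 kcal/mol, about the same.

Does the reaction energy go along with the barrier here?

Among the five members, in every pair that differs in both, the lower barrier in electronic energy above the reactant at its lowest located minimum at ωB97M-V/def2-TZVP//B3LYP-D3(BJ)/def2-SVP in the gas phase goes with the lower reaction energy between the separate, relaxed molecules of the two sides; in one further pair the barrier differs though the reaction energy does not.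

Now I look at the transition state itself. In rising order of the length of C3-C2 at the transition state: the 2-furyl member, 1.99 Å, and the 3-furyl member, 2.01 Å, and the 4-bromophenyl member, 2.01 Å, about the same; the (methoxycarbonyl)methyl member, 2.12 Å, and the 1,3-dioxolan-2-yl member, 2.14 Å, about the same.

Does the C3-C2 distance at the transition state go along with the barrier?

Among the five members, in every pair that differs in both, the lower barrier in electronic energy above the reactant at its lowest located minimum at ωB97M-V/def2-TZVP//B3LYP-D3(BJ)/def2-SVP in the gas phase goes with the shorter C3-C2 distance at the transition state; in one further pair the barrier differs though that distance does not.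

Now I turn to the bonds. Bond orders are Wiberg bond orders in the IAO basis and charges are IAO charges, at B3LYP-D3(BJ)/def2-SVP. The transition state is late in all five members. In rising order of the share of its change in bond order that C3-C2 has made at the transition state: the 2-furyl member, 53%, and the 3-furyl member, 54%, and the 4-bromophenyl member, 54%, about the same; the (methoxycarbonyl)methyl member, 60%, and the 1,3-dioxolan-2-yl member, 61%, about the same.

I check the other breaking bond in two members, beginning with the 2-furyl one. C4-C6 has covered 73% of the way to its product bond order at the transition state of the 2-furyl member, and at the transition state of the 2-furyl member, C4-C6 is further along than C3-C2. The 1,3-dioxolan-2-yl member comes next. C4-C6 has covered 66% of the way to its product bond order at the transition state of the 1,3-dioxolan-2-yl member, and at the transition state of the 1,3-dioxolan-2-yl member, C4-C6 and C3-C2 are about equally far along.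

My last look goes to the atom that carries the group. In rising order of the charge on C4 at the transition state: the 1,3-dioxolan-2-yl member, 0.18 e; the 2-furyl member, 0.21 e, and the 4-bromophenyl member, 0.21 e, and the (methoxycarbonyl)methyl member, 0.22 e, and the 3-furyl member, 0.22 e, about the same.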